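The question is to trace the step `[CH:9]#[N+:7][O-:1].CS[C:4]1=[CH:6]C(=O)C=CC1=O>>CS[C@:4]12C(=O)C=CC(=O)[C@H:6]1[CH:9]=[N:7][O:1]2` along its path, from the reactant end onward, and to state where its transition state lies, how high its barrier stands and how its two new bonds share out the change.

At the reactant end stand two partners. The first is `[CH:9]#[N+:7][O-:1]`, a chain of three heavy atoms in which C9, carrying one hydrogen, is triply bonded to N7, and N7 is joined to O1. N7 has the formal positive charge and O1 the formal negative one. The second is `CS[C:4]1=[CH:6]C(=O)C=CC1=O`, a six-membered ring with two carbonyl groups and two carbon-carbon double bonds. One of those double bonds is C4-C6; C4 carries the methylsulfanyl group, C6 carries a hydrogen, and each of the two stands next to a carbonyl carbon. The other double bond of the ring is drawn alike on both sides of the arrow.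

The step drawn here, read from left to right, is a 1,3-dipolar cycloaddition of a nitrile oxide to an alkene.

Reading the arrow, the ends of the chain meet the ends of the C4-C6 double bond: C9 goes to C6, and O1 goes to C4. Two bonds form, C9-C6 and O1-C4, and the atoms C9, N7, O1, C4 and C6 close a five-membered ring on the six-membered one, with C4-C6 as the shared edge. C4-C6 drops to a single bond, and C9-N7 is drawn as a double bond on the right.

Two conventions come first. Unless something else is named, barriers are counted from the complex of the two partners and given in electronic energy, in the gas phase, at B3LYP-D3(BJ)/def2-SVP. In what comes, by bond order is meant the Wiberg bond order in the IAO basis.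

Now the path, from the reactant end. Where does the transition state lie? The transition state is reached at 24% of the stretch of the path in which the bonds change. At that point the atoms to look at are C9, C6, O1 and C4: at 24% of the stretch of the path in which the bonds change, the electronic energy at B3LYP-D3(BJ)/def2-SVP in the gas phase is 12.3 kcal/mol above the complex of the two partners, with C9-C6 at 2.11 Å (bond order 0.33), O1-C4 at 2.53 Å (0.14). The calculation gives a 12.3 kcal/mol barrier at B3LYP-D3(BJ)/def2-SVP in the gas phase, in electronic energy, above the complex of the two partners. Beside it stands a 15.9 kcal/mol barrier at ωB97M-V/def2-TZVP//B3LYP-D3(BJ)/def2-SVP in the gas phase, in electronic energy, above the complex of the two partners.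

Which of the two new bonds has come further at this point? At the transition state, C9-C6 is further along than O1-C4. How much of their change in bond order have the forming bonds made here? The two forming bonds have made 24% of their change in bond order at the transition state, on average: by that measure (under 40% early, over 60% late) it is early; where it lies on the way, in per cent of the stretch, is another measure.

Do the two bonds change together or one after the other? Along the path O1-C4 lags behind C9-C6. C9-C6 reaches half of its change at 32% of the stretch of the path in which the bonds change, and O1-C4 reaches half of its change at 68% of that stretch. Along the path the bonds change in one stage.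

Then O1 and C4 are the atoms to look at: at 73% of the stretch of the path in which the bonds change, the electronic energy at B3LYP-D3(BJ)/def2-SVP in the gas phase is 9.0 kcal/mol below the complex of the two partners, with C9-C6 at 1.55 Å (bond order 0.91), O1-C4 at 1.97 Å (0.52).

The point at 73% of that stretch is not the path's end: its energy stands 16.2 kcal/mol above the minimum at the product end of the path. The step has a -25.2 kcal/mol reaction energy at B3LYP-D3(BJ)/def2-SVP in the gas phase, in electronic energy, between the minima at the two ends of the path. B3LYP-D3(BJ)/def2-SVP puts this step's reaction energy too high: on the same geometries ωB97M-V/def2-TZVP gives -35.0 kcal/mol.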